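Question: how high is the barrier, and what does the transition state look like, when `[H]/N=[NH+]\[CH-]O` and `NC=O` combine to give `NC(=O)NNCO`?

The forecaster could see the drawn structures, the list of bonds that change, and the level and medium that were asked about; it could see no energy, no length and no bond order. The labelled reaction is `[H]/[N:8]=[NH+:4]\[CH-:6]O.N[CH:7]=O>>N[C:7](=O)[NH:8][NH:4][CH2:6]O`. As drawn, one molecule is a chain of three reacting atoms, N8, N4 and C6, with a formal positive charge on N4, a formal negative charge on C6 and a hydroxyl group on C6. The other molecule has a carbonyl carbon C7 that bears an amino group and the hydrogen H7. C6-H7 forms, N8-C7 forms and C7-H7 breaks. For naming, partner A is `[H]/[N:8]=[NH+:4]\[CH-:6]O`, which bears N4, C6 and N8, and partner B is `N[CH:7]=O`, which bears H7 and C7.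

The forecaster reasoned that N8 would attack C7 as the nucleophile while C6 would pick up H7. It thought that the amino group on C7 would feed electron density into the carbonyl group, and that this should make the climb harder than for a simple aldehyde. The forecaster argued that the bond from C7 to H7 would have to be stretched before the new bonds could pay anything back, so that the barrier should stay high in spite of the energy released overall. For the geometry it expected the hydrogen to be roughly midway in its transfer, and it expected N8 to be still distant from C7. Weighing these, the forecaster judged that the transition state would be central.

Now the calculation, beginning with the geometry. At the saddle point the reacting atoms form a ring of five atoms, and the vibrational analysis yields a single imaginary frequency of 986i cm-1. The optimised structure has C6-H7 measuring 1.52 Å at the transition state. On that distance, the forecast of 1.45 Å for C6-H7 came out 0.07 Å too short, which counts as a hit. The contact between nitrogen and carbonyl carbon appears as N8-C7 measuring 2.04 Å. The forecast of 2.05 Å for N8-C7 came out 0.01 Å too long, which counts as a hit. The bond that gives up the hydrogen is found as C7-H7 measuring 1.32 Å, beside C7-H7 measuring 1.11 Å at the reactant end of the path.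

How far have the bonds come? A word on conventions: the charges are IAO charges and the bond orders are of Wiberg's kind, in the IAO basis, at B3LYP-D3(BJ)/def2-SVP. By that count C6-H7 has covered 38% of the way to its product bond order at the transition state, and N8-C7 has covered 34% of the way to its product bond order. For the third bond, C7-H7 has covered 37% of the way to its product bond order. Over all of them, on average the three forming and breaking bonds stand at 36% of their change in bond order. As to where the saddle point lies on the path, the blind forecast that the transition state would be central does not hold: the saddle point is early.

The energies remain. Throughout, the level is ωB97M-V/def2-TZVP//B3LYP-D3(BJ)/def2-SVP in the gas phase and the energies are given in electronic energy, unless something else is named; a barrier is counted from the complex of the two partners. The step ends with a -40.2 kcal/mol reaction energy in electronic energy between the minima at the two ends of the path at ωB97M-V/def2-TZVP//B3LYP-D3(BJ)/def2-SVP in the gas phase. The height of the climb was checked with three functionals: with the saddle point and the minima on both sides kept as optimised at B3LYP-D3(BJ)/def2-SVP, the barrier in electronic energy above the complex of the two partners in the gas phase comes to 36.6 kcal/mol at B3LYP-D3(BJ)/def2-SVP, 38.7 kcal/mol at M06-2X/def2-TZVP and 37.4 kcal/mol at ωB97M-V/def2-TZVP. Regarding this height, the blind forecast of 30.0 kcal/mol for the barrier in electronic energy above the complex of the two partners at ωB97M-V/def2-TZVP//B3LYP-D3(BJ)/def2-SVP in the gas phase came out 7.4 kcal/mol too low.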